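Take `CO[C:5]([CH:4]=[CH2:8])=[CH2:7].C[C:3](c1ccccc1)=[S:1]>>CO[C:5]1=[CH:4][CH2:8][C@@:3](C)(c2ccccc2)[S:1][CH2:7]1`: C8-C3 forms, C7-S1 forms, and C3-S1 drops to a single bond. Inside the diene, C8-C4 drops to a single bond, C5-C7 drops to a single bond, and C4-C5 rises to a double bond, and a six-membered ring closes. That is the methoxy member, with the diene `[CH2:8]=[CH:4][C:5](=[CH2:7])OC`. The cyano member has the diene `[CH2:8]=[CH:4][C:5](=[CH2:7])C#N` and the same partner, `CC(=S)c1ccccc1`. Only the group on C5 differs.

Where does that group sit? C5 gains no bond to the partner. It is bonded to C7, the atom that takes up S1, and to C4, which is bonded to C8, the atom that takes up C3. What has to be known? Does the swap move the barrier at all, and in which direction? Does it touch C7-S1 and C8-C3 alike, or one of them alone?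

An energy needs a convention: here the level is ωB97M-V/def2-TZVP//B3LYP-D3(BJ)/def2-SVP in the gas phase, energies are told in electronic energy and a barrier is measured from the separated molecules, save where something else is named. With that fixed, the calculation says that from the cyano member to the methoxy member the barrier in electronic energy above the separated molecules at ωB97M-V/def2-TZVP//B3LYP-D3(BJ)/def2-SVP in the gas phase goes up by 1.9 kcal/mol, from 13.2 kcal/mol to 15.1 kcal/mol. Does the same ordering appear with the method used for the geometries? The barrier in electronic energy above the separated molecules at B3LYP-D3(BJ)/def2-SVP in the gas phase for the methoxy member, 8.7 kcal/mol, is higher than that for the cyano member, 5.1 kcal/mol.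

The barriers leave open what happens at each transition state, bond by bond. For that, bond orders are Wiberg bond orders in the IAO basis, at B3LYP-D3(BJ)/def2-SVP. C7 stands next to the changed carbon. The bond to ask about now is C7-S1. How far has it come in each member? The share of its change in bond order that C7-S1 has made at the transition state of the cyano member, 63%, is larger than that at the transition state of the methoxy member, 47%. The other new bond closes at the opposite end of the diene. What about C8-C3? The share of its change in bond order that C8-C3 has made at the transition state of the methoxy member, 33%, is larger than that at the transition state of the cyano member, 18%. A sceptic wants the mean of the two as well. The mean share of their change in bond order that the two forming bonds have made at the transition state of the cyano member, 41%, and that at the transition state of the methoxy member, 40%, are about the same. Within the cyano member, which bond is further along? At the transition state of the cyano member, C7-S1 is further along than C8-C3. How evenly do the bonds change in each member? The synchronicity at the transition state of the cyano member, 0.45, is smaller than that at the transition state of the methoxy member, 0.82. Where on the path does each transition state stand? The transition state of the methoxy member is early, and the transition state of the cyano member is central. Where does the step end? The reaction energy in electronic energy between the separate, relaxed molecules of the two sides at ωB97M-V/def2-TZVP//B3LYP-D3(BJ)/def2-SVP in the gas phase for the cyano member, -40.1 kcal/mol, is lower than that for the methoxy member, -33.9 kcal/mol.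

Does the share of its change in bond order that C8-C3 has made go along with the barrier in this pair? In this pair the lower barrier in electronic energy above the separated molecules at ωB97M-V/def2-TZVP//B3LYP-D3(BJ)/def2-SVP in the gas phase goes with the smaller share of its change in bond order that C8-C3 has made at the transition state.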